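Look at the two rings as drawn, the fluoro member `[O:8]=[C:1]1[CH:4]=[C:7](F)[O:9][C:10]1=[O:6]` and the difluoromethyl member `[O:8]=[C:1]1[CH:4]=[C:7](C(F)F)[O:9][C:10]1=[O:6]`. Each ring has five atoms: O9, C7, C4, C1 and C10. C1 carries O8, C10 carries O6, and C7 is double-bonded to C4. Now the reaction: `F[C:7]1=[CH:4][C:1](=[O:8])[C:10](=[O:6])[O:9]1>>F[C:7]([CH:4]=[C:1]=[O:8])=[O:9].[C-:10]#[O+:6]`. Which bonds must go? O9-C10 and C10-C1 break, so C10 leaves with O6 as carbon monoxide. Meanwhile O9-C7 rises to a double bond, C4-C7 drops to a single bond, C1-C4 rises to a double bond and C10-O6 rises to a triple bond. And where is the change that was made? It stands on C7, an atom whose bonds change. In the fluoro member, fluorine is bonded straight to C7. In the difluoromethyl member, C7 instead bears a carbon with two fluorines and a hydrogen.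

What did a forecaster expect from the structures alone? The forecaster reasoned that fluorine on C7 would donate pi electrons to a developing carbonyl carbon. The forecaster expected the difluoromethyl group to offer no such donation, and it thought that group would only pull density from C7 inductively. The forecaster concluded that the fluoro member should lose carbon monoxide more easily, and it guessed a size for the gap.

Note that energies are given in electronic energy at ωB97M-V/def2-TZVP//B3LYP-D3(BJ)/def2-SVP in the gas phase, unless something else is named, and a barrier is counted from the reactant at its lowest located minimum. The blind forecast that the fluoro member would have the lower barrier holds: the barrier in electronic energy above the reactant at its lowest located minimum at ωB97M-V/def2-TZVP//B3LYP-D3(BJ)/def2-SVP in the gas phase for the difluoromethyl member, 24.6 kcal/mol, is higher than that for the fluoro member, 14.2 kcal/mol. As for the size of the gap, the blind forecast of 2.0 kcal/mol for the gap by which the fluoro member would lie below the other, both barriers taken in electronic energy above the reactant at its lowest located minimum at ωB97M-V/def2-TZVP//B3LYP-D3(BJ)/def2-SVP in the gas phase, came out 8.4 kcal/mol too small. From one member to the other, the barrier in electronic energy above the reactant at its lowest located minimum at ωB97M-V/def2-TZVP//B3LYP-D3(BJ)/def2-SVP in the gas phase of the fluoro member lies 10.4 kcal/mol below that of the difluoromethyl member.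

Now look inside each transition state. Bond orders are Wiberg bond orders in the IAO basis and charges are IAO charges, at B3LYP-D3(BJ)/def2-SVP. Where on the path do you find them? The transition state is late in both members. Take the two breaking bonds, O9-C10 and C10-C1. How does each member divide the work between them? At the transition state of the fluoro member, C10-C1 is less advanced than O9-C10, and at the transition state of the difluoromethyl member, O9-C10 is further along than C10-C1. Next, O9 and the two bonds as a pair: the two members are about the same in the mean share of their change in bond order that the two breaking bonds have made and the charge on O9, all at the transition state. How evenly does the change run in each member? The synchronicity at the transition state of the difluoromethyl member, 0.82, is larger than that at the transition state of the fluoro member, 0.70.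

Where does the step end? The reaction energy in electronic energy between the separate, relaxed molecules of the two sides at ωB97M-V/def2-TZVP//B3LYP-D3(BJ)/def2-SVP in the gas phase for the fluoro member, -2.0 kcal/mol, is lower than that for the difluoromethyl member, 9.9 kcal/mol.

Now C1, the carbon that keeps O8. The charge on C1 at the transition state of the fluoro member, 0.39 e, is more negative than that at the transition state of the difluoromethyl member, 0.42 e. Then C10, the carbon that leaves with O6. The charge on C10 at the transition state of the fluoro member, 0.35 e, is more positive than that at the transition state of the difluoromethyl member, 0.30 e. Does the barrier go along with the charge on C10 here?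

In this pair the lower barrier in electronic energy above the reactant at its lowest located minimum at ωB97M-V/def2-TZVP//B3LYP-D3(BJ)/def2-SVP in the gas phase goes with the more positive charge on C10 at the transition state.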